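Which bonds are made and broken in `C#[C:4][CH2:9][N:8]1C[CH2:6]1>>C1[N+:8]([CH2-:9])=[CH:6]1.C#[CH:4]`, and how is the barrier of this step corrected?

C4-H6 has to be made, and C4-C9 and C6-H6 have to be broken. The bonds that change in this step: a carbon-hydrogen bond forms, a carbon-carbon bond breaks, a carbon-hydrogen bond breaks and a carbon-nitrogen single bond becomes a double bond; the members of its class, steps that start from one molecule, drawn from two public data sets and recomputed here, share this pattern. Of a structure only the changing bonds, and which of them have an atom in common, decide on membership; 10 non-hydrogen atoms is the largest member's size.

The reactant, `C#[C:4][CH2:9][N:8]1C[CH2:6]1`, is a single molecule: a saturated three-membered ring of one nitrogen and two carbons, with a propargyl group on the nitrogen. N8 is that ring nitrogen; it carries three single bonds, to C9, to C6 and to the other ring carbon, and no formal charge. C9 is the methylene carbon of the side chain and links N8 to C4. C4 is the inner carbon of a terminal triple bond; it bears no hydrogen, and the terminal carbon bears the alkyne hydrogen. C6 is a ring methylene carbon with two hydrogens, one of which is H6. H6 starts on C6 and ends on C4: C6-H6 breaks and C4-H6 forms. C4-C9 breaks as well, and this parts the side chain into two fragments.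

Two molecules result. One is acetylene, `C#[CH:4]`, in which C4 now bears the former H6. The other product is `[CH2-:9][N+:8]1=[CH:6]C1`, again a three-membered ring of one nitrogen and two carbons. New in it is a double bond from N8, which now has a formal positive charge, to C6, which now bears one hydrogen. C9 is a methylene end bonded to N8 alone, with a formal negative charge.

In this class one molecule passes through the saddle point; level, geometries and harmonic frequencies: B3LYP-D3(BJ)/def2-SVP; an ideal gas, 298.15 K, 1 atm; barriers count from the minimum at the reactant end of the path. The Gibbs free energy of activation is the electronic barrier plus the changes in zero-point energy and thermal enthalpy, plus the entropy term, which is minus the temperature times the change in entropy. A correction of -4.6 kcal/mol leads from this step's barrier of 75.6 kcal/mol in electronic energy to 71.0 kcal/mol in free energy. By itself the entropy term is -0.2 kcal/mol: on one molecule's way to the saddle point, translation and nearly all rotation stay as they were. The class is counted over 69 steps: their median correction is -6.3 kcal/mol, and four in five of them fall between -7.3 kcal/mol and -4.1 kcal/mol; the step told here lies inside that range. On a further step of the class take 6.3 kcal/mol off the electronic barrier and keep a margin of 2.2 kcal/mol: that held in at least four of five counted steps. The rule's answer for this step is 69.3 kcal/mol, the calculated barrier 71.0 kcal/mol; they part by 1.7 kcal/mol: inside the margin. This step's electronic barrier is better taken from ωB97M-V/def2-TZVP, which on the same geometries gives 84.0 kcal/mol.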